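`C[Si](C)(C)C[N+:7]([C-:9](C)[CH:5]=[CH2:2])=[CH2:4]`

Note to self: one saddle point, several levels. On N7 sit the trimethylsilylmethyl group and a double bond to C4, a methylene end, and N7 carries the formal positive charge. Next to N7 stands C9 with the formal negative charge, and C9 bears a methyl group and a vinyl group. The vinyl group runs from C5 to its methylene end, C2. The whole step as drawn: `C[Si](C)(C)C[N+:7]([C-:9](C)[CH:5]=[CH2:2])=[CH2:4]>>C[Si](C)(C)C[N:7]1[C:9](C)=[CH:5][CH2:2][CH2:4]1`. C4-C2 forms, so a five-membered ring of N7, C9, C5, C2 and C4 closes, and the product has no formal charges left. C9-C5 rises to a double bond, while C5-C2 and N7-C4 each drop to a single bond. As drawn, from left to right, this step is a 1,5-electrocyclisation of a C-vinyl azomethine ylide.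

The saddle point and the minima on both sides were optimised at B3LYP-D3(BJ)/def2-SVP in the gas phase, and every other level here is a single point on those structures. How high is the saddle point on these structures? What does each of the other levels give for it, and by how much does each number differ from the first? For the energies, what follows is electronic energy at B3LYP-D3(BJ)/def2-SVP in the gas phase, with each barrier counted from the reactant at its lowest located minimum, wherever nothing else is named.

The calculation places the saddle point at a barrier of 12.9 kcal/mol above the reactant at its lowest located minimum, in electronic energy at B3LYP-D3(BJ)/def2-SVP in the gas phase. First among the single points stands a barrier of 13.6 kcal/mol above the reactant at its lowest located minimum, in electronic energy at B3LYP/def2-SVP//B3LYP-D3(BJ)/def2-SVP in the gas phase. Another functional on the same basis set brings a barrier of 11.0 kcal/mol above the reactant at its lowest located minimum, in electronic energy at ωB97X-D/def2-SVP//B3LYP-D3(BJ)/def2-SVP in the gas phase. Then the basis set changes as well, and the next single point carries a barrier of 13.7 kcal/mol above the reactant at its lowest located minimum, in electronic energy at M06-2X/def2-TZVP//B3LYP-D3(BJ)/def2-SVP in the gas phase. The remaining level has a barrier of 11.3 kcal/mol above the reactant at its lowest located minimum, in electronic energy at ωB97M-V/def2-TZVP//B3LYP-D3(BJ)/def2-SVP in the gas phase.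

Now the ring against the open starting structure, in the same order of levels. The optimised pair comes out with a reaction energy of -35.1 kcal/mol between the reactant and the product, each at its lowest located minimum, in electronic energy at B3LYP-D3(BJ)/def2-SVP in the gas phase. The first single point has a reaction energy of -36.9 kcal/mol between the reactant and the product, each at its lowest located minimum, in electronic energy at B3LYP/def2-SVP//B3LYP-D3(BJ)/def2-SVP in the gas phase. Next stands a reaction energy of -44.6 kcal/mol between the reactant and the product, each at its lowest located minimum, in electronic energy at ωB97X-D/def2-SVP//B3LYP-D3(BJ)/def2-SVP in the gas phase. After it comes a reaction energy of -38.8 kcal/mol between the reactant and the product, each at its lowest located minimum, in electronic energy at M06-2X/def2-TZVP//B3LYP-D3(BJ)/def2-SVP in the gas phase. The remaining level has a reaction energy of -43.5 kcal/mol between the reactant and the product, each at its lowest located minimum, in electronic energy at ωB97M-V/def2-TZVP//B3LYP-D3(BJ)/def2-SVP in the gas phase.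

Back to the barrier, and to the shifts against the level of the structures. The dispersion term comes first: at B3LYP-D3(BJ)/def2-SVP, in electronic energy, the D3(BJ) dispersion term moves the barrier, counted from the reactant at its lowest located minimum, by 0.7 kcal/mol: the two values count as about the same. Then, with B3LYP-D3(BJ)/def2-SVP as the reference, ωB97X-D/def2-SVP//B3LYP-D3(BJ)/def2-SVP gives a barrier, counted from the reactant at its lowest located minimum, that is 1.9 kcal/mol lower, in electronic energy in the gas phase. After that, with B3LYP-D3(BJ)/def2-SVP as the reference, M06-2X/def2-TZVP//B3LYP-D3(BJ)/def2-SVP moves the barrier, counted from the reactant at its lowest located minimum, by no more than 0.8 kcal/mol, in electronic energy in the gas phase: the two values count as about the same. Finally, with B3LYP-D3(BJ)/def2-SVP as the reference, ωB97M-V/def2-TZVP//B3LYP-D3(BJ)/def2-SVP gives a barrier, counted from the reactant at its lowest located minimum, that is 1.6 kcal/mol lower, in electronic energy in the gas phase.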